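In the step `c1ccc([N-:6][N+:9]#[CH:4])cc1.c1cc(C[C:2]#[CH:3])co1>>c1ccc(-[n:6]2[n:9][cH:4][c:2](Cc3ccoc3)[cH:3]2)cc1`, which bonds are new, which are gone, and where does this step stand in its class?

On the left, a phenyl group sits on N6 of `[CH:4]#[N+:9][N-:6]c1ccccc1`, and C4, at the other end of that molecule's chain, carries one hydrogen. In `[CH:3]#[C:2]Cc1ccoc1`, C3 carries one hydrogen, and C2 carries a methylene group bonded to a furan ring, at a ring carbon one atom removed from the ring oxygen.

As drawn, from left to right, this step is a 1,3-dipolar cycloaddition of a nitrile imine to an alkyne.

The nitrile imine offers a chain of three reacting atoms, C4, N9 and N6, with a triple bond C4-N9, a single bond N9-N6, a formal positive charge on N9 and a formal negative charge on N6. The alkyne offers two reacting atoms, C2 and C3, joined by a triple bond. The right side is one molecule, `c1ccc(-[n:6]2[cH:3][c:2](Cc3ccoc3)[cH:4][n:9]2)cc1`, a pyrazole whose five-membered ring runs N6, N9, C4, C2, C3, with the phenyl group on N6, the methylene group on C2, one hydrogen each on C4 and C3, and no substituent on N9. Two bonds form: C4-C2 joins the carbon of the nitrile imine to the inner carbon of the alkyne, and N6-C3 joins the phenyl-bearing nitrogen to the terminal carbon of the alkyne. The product as drawn has no triple bond and no formal charge: C4-N9 and C2-C3 are bonds of the new ring.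

By reaction energy is meant the difference between the separate, relaxed molecules of the two sides; the geometries come from B3LYP-D3(BJ)/def2-SVP and stay the same at both levels; all energies are electronic energies in the gas phase. The reaction energy of this step is -101.1 kcal/mol at B3LYP/def2-SVP, -107.8 kcal/mol at B3LYP-D3(BJ)/def2-SVP: the reaction energy shifts by -6.7 kcal/mol. For this class (384 counted steps), the median shift is -7.7 kcal/mol, with eight of ten between -9.7 kcal/mol and -5.3 kcal/mol; this step is among those counted and lies inside that span. With a further step of this class in hand, the class's rule gives that step's reaction energy at B3LYP-D3(BJ)/def2-SVP as the one at B3LYP/def2-SVP less 7.7 kcal/mol, give or take 2.4 kcal/mol (how far that span reaches from its median); it is the shift's spread that the margin measures: how near either level comes to the true value is another matter. Applied to this step, the rule turns -101.1 kcal/mol into -108.8 kcal/mol (less 7.7 kcal/mol); at B3LYP-D3(BJ)/def2-SVP the calculation gives -107.8 kcal/mol; the two values lie 1.0 kcal/mol apart, inside the margin.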